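`CO[CH2:4]/[CH:1]=[CH:6]\[CH:7]=[CH2:8]>>CO/[CH:4]=[CH:1]/[CH:6]=[CH:7]\[CH3:8]` is the methoxy member, `C[CH2:4]/[CH:1]=[CH:6]\[CH:7]=[CH2:8]>>C/[CH:4]=[CH:1]/[CH:6]=[CH:7]\[CH3:8]` the methyl member. The two reactions shown share their class: either one, taken from left to right as drawn, is a [1,5]-sigmatropic hydrogen shift.

One group separates the two: C4 carries a methoxy group in the methoxy member and a methyl group in the methyl member. On the left-hand side of each reaction stands an open-chain diene with double bonds at C1-C6 and C7-C8, a methylene end at C8, and C4 as a saturated carbon holding H4 and the group. On the right-hand side stands another open-chain diene, with double bonds at C4-C1 and C6-C7, and C8 now a saturated chain end holding the former H4. The right-hand side has the H4-C8 bond, which the left-hand side lacks, and H4-C4 is gone. C1-C6 and C7-C8 are single bonds there. In both members, on each side, the group stands directly on C4, an atom whose bonds change.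

The four reaction energies are computed at B3LYP-D3(BJ)/def2-SVP for the gas phase; two reaction energies within 1.0 kcal/mol of each other are too close to call; otherwise the more negative one is named as the lower; the same structures, optimised at B3LYP-D3(BJ)/def2-SVP, are used for both kinds of energy, and the harmonic frequencies come from that level; one definition serves both members: right-hand side less left-hand side, taken between the reactant and the product, each at its lowest located minimum; a molecule's zero-point-corrected energy takes in, beside the electronic energy, the energy that its harmonic vibrations keep at absolute zero. The methoxy member has a reaction energy of -9.4 kcal/mol in electronic energy, the methyl member one of -3.7 kcal/mol; the methoxy member's reaction energy is the lower of the two, by 5.7 kcal/mol. The methoxy member's reaction energy in the zero-point-corrected energy amounts to -9.4 kcal/mol, the methyl member's to -4.2 kcal/mol; the methoxy member's reaction energy is the lower of the two, by 5.2 kcal/mol. On paper, the methyl member's reaction forwards and the methoxy member's backwards add up to an exchange, whose energy is the methyl member's reaction energy less the methoxy member's. The shifts from electronic energy to the zero-point-corrected energy are 0.0 kcal/mol (the methoxy member) and -0.5 kcal/mol (the methyl member); the difference reads +5.7 kcal/mol in electronic energy and +5.2 kcal/mol in the zero-point-corrected energy and so changes by 0.5 kcal/mol. For 146 pairs from 105 reactions of the class, this change of the kind of energy shifts a reaction energy by 0.2 kcal/mol and the difference within a pair by 0.1 kcal/mol, median sizes; in eight pairs out of ten the difference changes by at most 0.2 kcal/mol; for the 81 pairs that can be ranked in electronic energy, the ranking in the zero-point-corrected energy is the same in 74, reversed in none and too close to call in 7; that count includes this pair. If the pair is a new one of this class, no correction is applied: the difference in electronic energy is taken over in the zero-point-corrected energy, and eight times out of ten that misses by 0.2 kcal/mol or less; the ranking is kept in 74 of 81 ranked pairs; one reaction energy alone shifts by 0.2 kcal/mol in the median, at least double the 0.1 kcal/mol of a difference; the 0.2 kcal/mol reflects how the differences scatter, not how accurate the harmonic treatment is. Held against that rule, this pair's difference changes by 0.5 kcal/mol, outside the rule's 0.2 kcal/mol; in electronic energy as in the zero-point-corrected energy, the lower reaction energy belongs to the methoxy member.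

How often such an estimate holds was counted on some computed cases of the class; for further cases it may hold less often.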